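Notes to self on the bonds, read from `[H]/N=[C:4](/C)[NH2:6].C/[N:5]=[N:8]/N>>[H]/N=[C:4](/C)[N:8](N)[N:5](C)[NH2:6]`. N8-C4 forms and N5-N6 forms, two new bonds. C4-N6 breaks. The N8-N5 bond, drawn double in `C/N=N/N`, drops to a single bond in the product.

What this amounts to in words: `[H]/N=[C:4](/C)[NH2:6]` carries an amino group, N6, on the carbon C4, which also holds a methyl group and the imine nitrogen. The partner `C/[N:5]=[N:8]/N` has a methyl group on N5 and an amino group on N8. In `[H]/N=[C:4](/C)[N:8](N)[N:5](C)[NH2:6]` the carbon C4 sits on N8, and the amino nitrogen N6 has been handed over to N5. The carbon and its amino group are thus added across the nitrogen-nitrogen double bond, one to each end. At the saddle point the reacting atoms C4, N8, N5 and N6 form a ring of four atoms. The product itself is an open chain.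

The geometries, the saddle point and the minima beside it, were optimised at B3LYP-D3(BJ)/def2-SVP in the gas phase; the other levels are single points on those geometries.

Questions to keep in view. How high is the barrier for swapping all these bonds in one four-membered arrangement? What number does each of the other levels give for it? What does the dispersion term do to it?

Convention before any energy: unless something else is named, an energy here is an electronic energy at B3LYP-D3(BJ)/def2-SVP in the gas phase, and a barrier is counted from the separated molecules.

The geometry's own level yields an 81.2 kcal/mol barrier in electronic energy above the separated molecules at B3LYP-D3(BJ)/def2-SVP in the gas phase. With the dispersion term left out, the same structures show an 88.3 kcal/mol barrier in electronic energy above the separated molecules at B3LYP/def2-SVP//B3LYP-D3(BJ)/def2-SVP in the gas phase. Next in the list of levels comes an 83.5 kcal/mol barrier in electronic energy above the separated molecules at M06-2X/def2-TZVP//B3LYP-D3(BJ)/def2-SVP in the gas phase. The remaining level returns an 82.7 kcal/mol barrier in electronic energy above the separated molecules at ωB97M-V/def2-TZVP//B3LYP-D3(BJ)/def2-SVP in the gas phase.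

Now the differences, same order. On the dispersion term: at B3LYP-D3(BJ)/def2-SVP, in electronic energy, the D3(BJ) dispersion term lowers the barrier, counted from the separated molecules, by 7.1 kcal/mol. For the next level, set against B3LYP-D3(BJ)/def2-SVP, M06-2X/def2-TZVP//B3LYP-D3(BJ)/def2-SVP raises the barrier, counted from the separated molecules, by 2.3 kcal/mol, both in electronic energy in the gas phase. For the remaining one, set against B3LYP-D3(BJ)/def2-SVP, ωB97M-V/def2-TZVP//B3LYP-D3(BJ)/def2-SVP raises the barrier, counted from the separated molecules, by 1.4 kcal/mol, both in electronic energy in the gas phase.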